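Start from the drawings. The diene `[CH2:4]=[CH:8][C:3](=[CH2:9])CC` carries an ethyl group on C3, an inner carbon; its two ends, C4 and C9, are plain methylene carbons. In the alkene `C/[CH:6]=[CH:5]/[N+](=O)[O-]` the nitro group sits on C5 and a methyl group on C6. The product `CC[C:3]1=[CH:8][CH2:4][C@H:5]([N+](=O)[O-])[C@@H:6](C)[CH2:9]1` is a six-membered ring with nitro and methyl on neighbouring carbons. C4-C5 forms and C9-C6 forms. C4-C8, C3-C9 and C5-C6 each drop to a single bond, and C8-C3 rises to a double bond. At the transition state the reacting atoms make a ring of six, endo.

The forecaster reasoned that the nitro group should pull down the empty orbital of the alkene and speed the addition. It reasoned that the ethyl group should push the filled orbital of the diene up somewhat. The methyl group on C6 was expected to slow the closing of C9-C6 slightly. For the reaction energy the forecaster argued that trading two pi bonds for two sigma bonds should release a lot of energy, and that the substituents would hardly change this.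

Convention for everything below: barriers are counted from the separated molecules; unless something else is named they are given in electronic energy, in the gas phase, at ωB97M-V/def2-TZVP//B3LYP-D3(BJ)/def2-SVP. For the saddle point the calculation finds a 16.6 kcal/mol barrier in electronic energy above the separated molecules at ωB97M-V/def2-TZVP//B3LYP-D3(BJ)/def2-SVP in the gas phase. On the barrier, the blind forecast of 18.0 kcal/mol for the barrier in electronic energy above the separated molecules at ωB97M-V/def2-TZVP//B3LYP-D3(BJ)/def2-SVP in the gas phase came out 1.4 kcal/mol too high, which counts as a hit. The product side comes out with a -49.9 kcal/mol reaction energy in electronic energy between the separate, relaxed molecules of the two sides at ωB97M-V/def2-TZVP//B3LYP-D3(BJ)/def2-SVP in the gas phase. The blind forecast of -38.0 kcal/mol for the reaction energy in electronic energy between the separate, relaxed molecules of the two sides at ωB97M-V/def2-TZVP//B3LYP-D3(BJ)/def2-SVP in the gas phase came out 11.9 kcal/mol too high.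

Now the kinds of energy. With vibrations at rest included, the same saddle point has an 18.3 kcal/mol barrier in electronic energy with zero-point energy above the separated molecules at ωB97M-V/def2-TZVP//B3LYP-D3(BJ)/def2-SVP in the gas phase. Next comes a 17.5 kcal/mol barrier in enthalpy above the separated molecules at ωB97M-V/def2-TZVP//B3LYP-D3(BJ)/def2-SVP in the gas phase. The harmonic free energy is a 31.5 kcal/mol barrier in free energy (harmonic, 1 atm) above the separated molecules at ωB97M-V/def2-TZVP//B3LYP-D3(BJ)/def2-SVP in the gas phase. Note to self on the treatment after Grimme: each vibration's entropy is blended between a harmonic oscillator's and a free rotor's, the softer the vibration the closer to the rotor, while zero-point energy and enthalpy stay harmonic. With that treatment I get a 32.2 kcal/mol barrier in free energy (low modes after Grimme, 1 atm) above the separated molecules at ωB97M-V/def2-TZVP//B3LYP-D3(BJ)/def2-SVP in the gas phase. Changing the standard state gives a 30.3 kcal/mol barrier in free energy (low modes after Grimme, 1 M) above the separated molecules at ωB97M-V/def2-TZVP//B3LYP-D3(BJ)/def2-SVP in the gas phase.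

Last question: from where is the count taken? The two partners form a complex, and from there the calculation has a 19.4 kcal/mol barrier in electronic energy above the complex of the two partners at ωB97M-V/def2-TZVP//B3LYP-D3(BJ)/def2-SVP in the gas phase. With the Grimme treatment, the same zero gives a 22.7 kcal/mol barrier in free energy (low modes after Grimme, 1 M) above the complex of the two partners at ωB97M-V/def2-TZVP//B3LYP-D3(BJ)/def2-SVP in the gas phase.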